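Start with the groups on the reacting atoms, and here is the drawing: `Cl[C:6]([CH:3]=[CH2:4])=[CH2:5].c1cc(C[CH:1]=[O:7])co1>>Cl[C:6]1=[CH:3][CH2:4][O:7][C@H:1](Cc2ccoc2)[CH2:5]1`. C6 carries the chlorine and is joined to the methylene end C5 and to C3, whose neighbour C4 is the other methylene end. In the other molecule C1 is the aldehyde carbon, double-bonded to O7, and a methylene links it to a furan ring.

What must change? Two bonds form, C5-C1 and C4-O7, and they close a six-membered ring. C1-O7, C5-C6 and C3-C4 each drop to a single bond, and C6-C3 rises to a double bond.

The step drawn here, read from left to right, is a hetero-Diels-Alder reaction of a diene with a heterodienophile.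

What barrier would you expect from the structures alone? The forecaster reasoned that the carbonyl would be a poor partner, with no neighbouring group to activate it and no acid to polarise it. It judged that the chlorine would leave the diene about as reactive as a plain one. It assumed that reaching the cisoid shape would cost the diene a little. The barrier should then stand well above that of an all-carbon cycloaddition. For the reaction energy, the forecaster argued that a strong carbonyl pi bond and the diene's conjugation would be lost. It concluded that the step would release less energy than a carbon-only cycloaddition.

Before any energy, one convention: what follows is electronic energy at ωB97M-V/def2-TZVP on geometries from B3LYP-D3(BJ)/def2-SVP in the gas phase, with each barrier counted from the separated molecules, wherever nothing else is named.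

How high is the saddle point? The calculation arrives at a barrier of 23.9 kcal/mol in electronic energy above the separated molecules at ωB97M-V/def2-TZVP//B3LYP-D3(BJ)/def2-SVP in the gas phase.

The blind forecast of 30.0 kcal/mol for the barrier in electronic energy above the separated molecules at ωB97M-V/def2-TZVP//B3LYP-D3(BJ)/def2-SVP in the gas phase lies 6.1 kcal/mol over the calculated value.

Now walk through the kinds of energy. Zero-point energy is the vibrational energy that a molecule keeps even at absolute zero. Take it into the count and you have a barrier of 26.0 kcal/mol in electronic energy with zero-point energy above the separated molecules at ωB97M-V/def2-TZVP//B3LYP-D3(BJ)/def2-SVP in the gas phase. The next kind brings you to a barrier of 25.2 kcal/mol in enthalpy above the separated molecules at ωB97M-V/def2-TZVP//B3LYP-D3(BJ)/def2-SVP in the gas phase. Then comes the step to a barrier of 39.3 kcal/mol in free energy (harmonic, 1 atm) above the separated molecules at ωB97M-V/def2-TZVP//B3LYP-D3(BJ)/def2-SVP in the gas phase. Change the standard state and you read a barrier of 37.4 kcal/mol in free energy (harmonic, 1 M) above the separated molecules at ωB97M-V/def2-TZVP//B3LYP-D3(BJ)/def2-SVP in the gas phase. What about the low modes? Treated after Grimme, they give a barrier of 40.1 kcal/mol in free energy (low modes after Grimme, 1 atm) above the separated molecules at ωB97M-V/def2-TZVP//B3LYP-D3(BJ)/def2-SVP in the gas phase, and at the other standard state you find a barrier of 38.2 kcal/mol in free energy (low modes after Grimme, 1 M) above the separated molecules at ωB97M-V/def2-TZVP//B3LYP-D3(BJ)/def2-SVP in the gas phase.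

From where do you count? So far the zero has been the separated molecules. Start from the complex instead and the calculation has a barrier of 26.8 kcal/mol in electronic energy above the complex of the two partners at ωB97M-V/def2-TZVP//B3LYP-D3(BJ)/def2-SVP in the gas phase. The same zero comes with a barrier of 31.8 kcal/mol in free energy (harmonic, 1 atm) above the complex of the two partners at ωB97M-V/def2-TZVP//B3LYP-D3(BJ)/def2-SVP in the gas phase.

Where does the step lead? The path ends with a reaction energy of -26.2 kcal/mol in electronic energy between the minima at the two ends of the path at ωB97M-V/def2-TZVP//B3LYP-D3(BJ)/def2-SVP in the gas phase. The geometry level has a reaction energy of -23.8 kcal/mol in electronic energy between the minima at the two ends of the path at B3LYP-D3(BJ)/def2-SVP in the gas phase. The relaxed molecules show a reaction energy of -29.1 kcal/mol in electronic energy between the separate, relaxed molecules of the two sides at ωB97M-V/def2-TZVP//B3LYP-D3(BJ)/def2-SVP in the gas phase.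

The blind forecast of -16.0 kcal/mol for the reaction energy in electronic energy between the separate, relaxed molecules of the two sides at ωB97M-V/def2-TZVP//B3LYP-D3(BJ)/def2-SVP in the gas phase lies 13.1 kcal/mol over the calculated value.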